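What does this step do to its atoms, and how far does its barrier depend on the way it is calculated?

Begin with the groups on the reacting atoms, as the reaction is drawn: `C[SiH:9](C)[C:7](c1ccc(C(F)(F)F)cc1)=[O:6]>>C[SiH:9](C)[O:6][C:7]c1ccc(C(F)(F)F)cc1`. The step drawn here, read from left to right, is a 1,2-shift of silicon from carbon to oxygen in an acylsilane.

Three atoms take part: C7, O6 and Si9. C7 is the carbonyl carbon, with a double bond to O6, a single bond to Si9 and a single bond to a benzene ring. O6 is bonded to C7 alone. Si9 carries two methyl groups and one hydrogen besides its bond to C7. In the six-membered ring, the carbon opposite the one joined to C7 bears a trifluoromethyl group. The reactant is neutral, with no formal charge on any atom.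

Now read the drawing from left to right. The Si9-C7 bond breaks, and the new Si9-O6 bond forms. The C7-O6 bond drops to a single bond. In the product O6 bridges Si9 and C7 through two single bonds, and Si9 bears O6 in place of C7. C7 now bears two bonds, one to O6 and one to the benzene ring, and nothing else: as drawn, it is a divalent carbene carbon.

Geometries from B3LYP-D3(BJ)/def2-SVP; on them electronic energies in the gas phase, barriers from the reactant at its lowest located minimum. 30.0 kcal/mol at M06-2X/def2-TZVP, 29.7 kcal/mol at ωB97M-V/def2-TZVP: this step's barrier moves by -0.3 kcal/mol between the two. Among the 87 steps of its class computed alike the median move is -0.2 kcal/mol; between -0.4 kcal/mol and 0.0 kcal/mol lie eight of ten: this step lies inside that span. The class's median move is small, -0.2 kcal/mol, so it is the allowance that counts; what carries over to a next step computed alike is the barrier at M06-2X/def2-TZVP plus the class's median, with an allowance of 0.2 kcal/mol, as an estimate of the barrier at ωB97M-V/def2-TZVP: the sum lay that near in eight of ten or more of the steps counted. Taken as it is, this step's barrier at M06-2X/def2-TZVP misses the one at ωB97M-V/def2-TZVP by 0.3 kcal/mol; adding the median gives 29.8 kcal/mol and leaves 0.1 kcal/mol: within the allowance. The 87 steps counted do not include this step.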